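`C[C:3]1(C)[S:8][CH:1]=[CH:2][CH:6]=[C:4]1c1cc(F)cc(F)c1>>C[C:3](C)=[C:4](c1cc(F)cc(F)c1)/[CH:6]=[CH:2]\[CH:1]=[S:8]`

`CCC(=O)[C:4]1=[CH:6][CH:2]=[CH:1][S:8][C:3]1(C)C>>CCC(=O)[C:4](/[CH:6]=[CH:2]\[CH:1]=[S:8])=[C:3](C)C`

The pair shown is made of two reactions of a single class: each time, from left to right as drawn, a six-electron ring opening of a 2H-thiopyran, in which the bond from sulfur to the saturated ring carbon breaks, to an open-chain thiocarbonyl compound with a cis middle double bond.

The single change between the two structures is the group on C4: a 3,5-difluorophenyl ring in the 3,5-difluorophenyl member, a propanoyl group in the propanoyl member. The first is attached through a ring carbon, the second through its carbonyl carbon.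

Left-hand side, each member: a six-membered ring of S8, C1, C2, C6, C4 and C3. C3 is the saturated ring carbon, with two methyl groups, bonded to S8 and C4. The ring double bonds are C2-C1 and C4-C6.

Right-hand side, each member: an open chain running C3, C4, C6, C2, C1, S8, with sulfur at one end and C3, with its two methyl groups, at the other.

The bond changes are the same for both members. S8-C3 breaks, and that opens the ring. S8-C1 rises to a double bond, and so do C3-C4 and C6-C2. C4-C6 and C2-C1 drop to single bonds.

Where the changed group sits: directly on C4 on each side, so on an atom whose bonds change. C4 carries the C4-C6 double bond on the left-hand side and the C3-C4 double bond on the right-hand side. C4 is bonded to C3, so the group stands next to the carbon end of S8-C3. The two fluorines of the 3,5-difluorophenyl ring and the ethyl end of the propanoyl group lie further off.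

A difference of 1.0 kcal/mol or less is too close to call; above that, the lower reaction energy is the more negative or less positive one; both reaction energies are defined alike: the difference between the reactant and the product, each at its lowest located minimum, with the left-hand side subtracted; the reaction energies compared are electronic ones, for the gas phase; reactants and products keep the structures optimised at B3LYP-D3(BJ)/def2-SVP, at whichever level their energy is computed.

The reaction energies at B3LYP/def2-SVP are 12.9 kcal/mol (the 3,5-difluorophenyl member) and 15.6 kcal/mol (the propanoyl member); the two differ by 2.7 kcal/mol, with the 3,5-difluorophenyl member the lower.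

At B3LYP-D3(BJ)/def2-SVP the reaction energy of the 3,5-difluorophenyl member is 15.9 kcal/mol and that of the propanoyl member 18.3 kcal/mol: the 3,5-difluorophenyl member is lower in reaction energy by 2.4 kcal/mol.

The difference, the propanoyl member's reaction energy less the 3,5-difluorophenyl member's, is itself a reaction energy: that of a formal exchange, the propanoyl member's reaction run forwards and the 3,5-difluorophenyl member's run backwards.

The shifts from B3LYP/def2-SVP to B3LYP-D3(BJ)/def2-SVP are +3.0 kcal/mol (the 3,5-difluorophenyl member) and +2.7 kcal/mol (the propanoyl member); that takes the difference from +2.7 kcal/mol to +2.4 kcal/mol: a change of 0.3 kcal/mol.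

For 263 counted pairs from 242 reactions of the class, a reaction energy shifts by 3.0 kcal/mol in the median, a difference by 0.3 kcal/mol (sizes only); eight in ten differences change by 1.5 kcal/mol at most; ranking is possible at B3LYP/def2-SVP for 220 pairs: at B3LYP-D3(BJ)/def2-SVP the ranking comes out the same in 215, opposite in none, too close to call in 5; the pairs counted for the class include this pair.

For one more pair from the class, no correction is applied: the difference at B3LYP/def2-SVP is taken over at B3LYP-D3(BJ)/def2-SVP, and eight times out of ten that misses by 1.5 kcal/mol or less; the lower member stays the lower in 215 of 220 pairs that can be ranked; a difference changes by 0.3 kcal/mol in the median, a reaction energy on its own shifts by 3.0 kcal/mol: at least twice as much; the accuracy of either level is not what these counts test.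

In this pair the difference changes by 0.3 kcal/mol, within the rule's 1.5 kcal/mol; at B3LYP/def2-SVP as at B3LYP-D3(BJ)/def2-SVP, the lower reaction energy belongs to the 3,5-difluorophenyl member.

How often such an estimate holds was counted on some computed cases of the class; for further cases it may hold less often.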